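`[Pd:5]([C@H:1](C(=O)OC)[CH2:4]c1c(c(C)ccc1)NC(Nc1cccnc1)=O)([Br:2])<-[P:3](C(C)(C)C)(c1ccccc1-c1ccccc1)C(C)(C)C`

How high is the barrier for the hydrogen on C4 to pass to the palladium? The step to judge is this one: `[Pd:5]([C@H:1](C(=O)OC)[CH2:4]c1c(c(C)ccc1)NC(Nc1cccnc1)=O)([Br:2])<-[P:3](C(C)(C)C)(c1ccccc1-c1ccccc1)C(C)(C)C>>[PdH:5]<-1([Br:2])(<-[CH:1](=[CH:4]1c1cccc(C)c1NC(=O)Nc1cnccc1)C(=O)OC)<-[P:3](C(C)(C)C)(c1c(-c2ccccc2)cccc1)C(C)(C)C`. The neural network potential OrbMol v2 supplied the structures and energies. Arrows in the drawing mark ligand atoms that lend electrons to the metal, and arrows from neighbouring carbons stand for one side-on hold. What happens here is a beta-hydride elimination at palladium. By the drawing, Pd5-H4 forms, and C4-H4 breaks; C4 joins Pd5 as part of the bound alkene. The ligands of Pd5 at the start include a biphenylyl di-tert-butylphosphine and bromide. C1 carries a methyl ester, and C4 a benzene ring with a urea on the neighbouring ring carbon and a methyl group next to that; the urea ends in a pyridine ring. At the start H4 and C4 are held by Pd5 in an agostic contact, which the drawing leaves out. At the start C1 stands across Pd5 from P3, at the end the former H4 from Br2, and no rearranged form was examined. At the end the two groups on the bound alkene stand on opposite sides of the double bond. This is one step of the cycle, from a complex treated as already formed.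

The forecaster, given the kind of step, the drawing and a short note on the start but no number, reasoned that the agostic contact had already paid much of the cost of bringing the bond to the metal, leaving a short slide of H4 onto Pd5 while C1 and C4 tightened toward a side-on double bond. It judged that the benzylic position of C4 loosened its hold on H4, that the growing alkene gained from both the aryl ring and the ester, and that the weakly directing bromide opposite let the new bond form readily. It also thought the large phosphine kept the metal short of ligands and the site open. Against this it set the ester, which made the bond from C1 to the metal somewhat stronger, and the aryl group on C4, which had to rotate into the coordination plane against the tert-butyl groups, though it counted this as only a small addition. It supposed any contact of the urea with bromide or the ester lasted through the step and largely cancelled. It therefore looked for a low barrier and a saddle point with Pd5-H4 almost fully formed and C4-H4 well stretched.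

OrbMol v2 approximates ωB97M-V/def2-TZVPD, and a small network trained at this level on similar steps corrected its electronic energies. Electronic energies contain no zero-point energy, and a hydrogen moves in this step. The scale is gas-phase electronic energy, from the starting minimum, save where noted. The calculation locates a saddle point 5.0 kcal/mol above the start in electronic energy. The barrier belongs to a single initial conformer. The forecast of 5.0 kcal/mol for the barrier in electronic energy met the computed value. The step also carries a free energy barrier of 3.5 kcal/mol at 298 K and one atmosphere (low modes after Grimme). The thermal terms come from the uncorrected potential. The end minus the start comes to 0.4 kcal/mol in electronic energy, and the two count as level; in free energy at 298 K, end minus start is 1.4 kcal/mol. At the saddle point Pd5-H4 is 1.55 Å, at the end 1.50 Å; for Pd5-H4 at the saddle the forecast stood at 1.59 Å, 0.04 Å too long. C4-H4 is 1.17 Å at the start and 1.68 Å in the transition structure; on C4-H4 in the transition state the forecaster gave 1.48 Å, which is 0.20 Å too short. At the start Pd5-C4 is 2.39 Å, at the saddle point 2.30 Å; at the transition state Pd5-C1 reads 2.14 Å; it is 2.02 Å at the start and 2.32 Å at the end. C1-C4 stands at 1.40 Å in the transition state, against 1.48 Å at the start and 1.36 Å at the end. At the transition state Pd5-P3 is 2.37 Å; it is 2.42 Å at the start and 2.32 Å at the end; Pd5-Br2 measures 2.55 Å at the saddle point, against 2.49 Å at the start and 2.58 Å at the end.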